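What happens to the barrier of this step when I change the level of theory?

Begin with the bonds, and read them off the reaction itself: `c1ccc([C:5]2=[N:2][C@H:8](c3ccccn3)[CH2:7]2)cc1>>c1ccc([C:5](/[N:2]=[CH:8]\c2ccccn2)=[CH2:7])cc1`. C7-C8 breaks. That bond belongs to the four-membered ring on the left, made up of C5, N2, C8 and C7. On the right the ring is gone, and an open chain runs from C7 through C5 and N2 to C8. C7-C5 rises to a double bond, N2-C8 rises to a double bond, and C5-N2 drops to a single bond. C5 keeps its phenyl ring and C8 keeps its pyridine ring on both sides. The step drawn here, read from left to right, is a four-electron ring opening of a 1-azetine.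

Your question needs one thing settled before any number: which structures are being compared? The saddle point and the minima on both sides were optimised at B3LYP-D3(BJ)/def2-SVP, in gas phase, and every other level is a single point on those geometries. Two questions are then open. How far, and in which direction, does each level shift the barrier? And on which side of zero does the reaction energy land at each level? What follows is electronic energy at B3LYP-D3(BJ)/def2-SVP in the gas phase wherever nothing else is named, with each barrier counted from the reactant at its lowest located minimum.

Take the shifts one level at a time. Set against B3LYP-D3(BJ)/def2-SVP, B3LYP/6-31G(d)//B3LYP-D3(BJ)/def2-SVP raises the barrier, counted from the reactant at its lowest located minimum, by 1.9 kcal/mol, both in electronic energy in the gas phase. The next level adds the dispersion term back on the same basis set. Set against B3LYP-D3(BJ)/def2-SVP, B3LYP-D3(BJ)/6-31G(d)//B3LYP-D3(BJ)/def2-SVP moves the barrier, counted from the reactant at its lowest located minimum, by 0.0 kcal/mol, which counts as about the same, both in electronic energy in the gas phase. Now change the functional and keep that basis set. Set against B3LYP-D3(BJ)/def2-SVP, M06-2X/6-31G(d)//B3LYP-D3(BJ)/def2-SVP raises the barrier, counted from the reactant at its lowest located minimum, by 4.9 kcal/mol, both in electronic energy in the gas phase. Staying with that functional, take the next basis set. Set against B3LYP-D3(BJ)/def2-SVP, M06-2X/def2-TZVP//B3LYP-D3(BJ)/def2-SVP raises the barrier, counted from the reactant at its lowest located minimum, by 3.8 kcal/mol, both in electronic energy in the gas phase. One level remains. Set against B3LYP-D3(BJ)/def2-SVP, ωB97X-D/def2-SVP//B3LYP-D3(BJ)/def2-SVP raises the barrier, counted from the reactant at its lowest located minimum, by 6.6 kcal/mol, both in electronic energy in the gas phase.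

And the barriers themselves, in the same order of levels? With the saddle point and the minima on both sides kept as optimised at B3LYP-D3(BJ)/def2-SVP, the barrier in electronic energy above the reactant at its lowest located minimum in the gas phase comes to 34.7 kcal/mol at B3LYP-D3(BJ)/def2-SVP, 36.6 kcal/mol at B3LYP/6-31G(d), 34.7 kcal/mol at B3LYP-D3(BJ)/6-31G(d), 39.6 kcal/mol at M06-2X/6-31G(d), 38.5 kcal/mol at M06-2X/def2-TZVP and 41.3 kcal/mol at ωB97X-D/def2-SVP.

Now the reaction energies, in that order again. Start with a reaction energy in electronic energy between the separate, relaxed molecules of the two sides at B3LYP-D3(BJ)/def2-SVP in the gas phase that comes to -1.5 kcal/mol. Beside it stand a reaction energy in electronic energy between the separate, relaxed molecules of the two sides at B3LYP/6-31G(d)//B3LYP-D3(BJ)/def2-SVP in the gas phase that comes to 1.4 kcal/mol and a reaction energy in electronic energy between the separate, relaxed molecules of the two sides at B3LYP-D3(BJ)/6-31G(d)//B3LYP-D3(BJ)/def2-SVP in the gas phase that comes to -0.9 kcal/mol. Then come a reaction energy in electronic energy between the separate, relaxed molecules of the two sides at M06-2X/6-31G(d)//B3LYP-D3(BJ)/def2-SVP in the gas phase that comes to 3.2 kcal/mol and a reaction energy in electronic energy between the separate, relaxed molecules of the two sides at M06-2X/def2-TZVP//B3LYP-D3(BJ)/def2-SVP in the gas phase that comes to 1.5 kcal/mol. The list closes with a reaction energy in electronic energy between the separate, relaxed molecules of the two sides at ωB97X-D/def2-SVP//B3LYP-D3(BJ)/def2-SVP in the gas phase that comes to 4.6 kcal/mol.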